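What has to happen to the bonds in `C[N+:2]([CH-:6][C:8](C(F)F)=[CH2:1])=[CH2:5]>>C[N:2]1[CH:6]=[C:8](C(F)F)[CH2:1][CH2:5]1`, and what sits at each atom that takes part?

One bond has to be made, C5-C1, and no bond has to be broken outright. N2-C5 drops to a single bond, C8-C1 drops to a single bond, and C6-C8 rises to a double bond. The step drawn here, read from left to right, is a 1,5-electrocyclisation of a C-vinyl azomethine ylide.

Let us read the reactant along its chain, which runs C5, N2, C6, C8, C1: five atoms, with a double bond at each end. C5 is a methylene end with two hydrogens. N2 carries a formal positive charge and a methyl group, and it is joined to C5 by the double bond and to C6 by a single bond. C6 carries a formal negative charge and one hydrogen. The two formal charges stand on neighbouring atoms, and the molecule as a whole is neutral. C8 is joined to C6 by a single bond and to C1 by the second double bond, and it carries the difluoromethyl group. C1 is the other methylene end, again with two hydrogens. C5 and C1 are the two ends of the chain, so joining them closes a ring.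

The product, `C[N:2]1[CH:6]=[C:8](C(F)F)[CH2:1][CH2:5]1`, is a five-membered ring made up of N2, C6, C8, C1 and C5, with no formal charges. New in it are the C5-C1 bond and the double bond between C6 and C8. N2 now bears its methyl group and three single bonds, C6 its one hydrogen, C8 the difluoromethyl group, and C1 and C5 two hydrogens each.

Gas phase, electronic energies, barriers from the reactant at its lowest located minimum; the geometries come from B3LYP-D3(BJ)/def2-SVP.

At B3LYP/def2-SVP this step's barrier is 10.6 kcal/mol, at B3LYP-D3(BJ)/def2-SVP 10.1 kcal/mol: a move by -0.5 kcal/mol.

In its class, 93 steps computed alike, the same change comes to -0.5 kcal/mol in the median and to between -1.0 kcal/mol and +0.1 kcal/mol in eight of ten: this step lies inside that span.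

The class's median move, -0.5 kcal/mol, is small: what counts on a next step of this class computed alike is the allowance: the barrier at B3LYP/def2-SVP with the median added came within 0.6 kcal/mol of the barrier at B3LYP-D3(BJ)/def2-SVP in eight of ten or more of these steps.

On this step itself 10.6 kcal/mol with the median added gives 10.1 kcal/mol, 0.0 kcal/mol from the 10.1 kcal/mol at B3LYP-D3(BJ)/def2-SVP: within that allowance; without the median added the miss is 0.5 kcal/mol; this step is itself among the 93 steps counted.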